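`[CH2:5]=[N+:3]=[N-:9].CO[C:7](C)=[CH2:6]>>CO[C:7]1(C)[CH2:5][N:3]=[N:9][CH2:6]1`

`[CH2:5]=[N+:3]=[N-:9].C[C:7]([N+](=O)[O-])=[CH2:6]>>C[C:7]1([N+](=O)[O-])[CH2:5][N:3]=[N:9][CH2:6]1`

The pair shown is made of two reactions of a single class: from left to right as drawn, a 1,3-dipolar cycloaddition of a diazo compound to an alkene each time.

One group is changed: the methoxy member carries a methoxy group on C7 where the nitro member carries a nitro group. On the left-hand side of each reaction stand two molecules: the diazo compound, a chain of C5, N3 and N9 with a positive formal charge on N3 and a negative one on N9, and the alkene, with its double bond C7-C6. On the right-hand side stands one molecule, a five-membered ring of C5, N3, N9, C6 and C7. That ring has two bonds absent from the left-hand side: C5-C7 and N9-C6 are new. C7-C6 drops to a single bond, C5-N3 drops to a single bond, and the formal charges on N3 and N9 are gone. The changed group sits on C7 on both sides, directly on an atom whose bonds change: attached through its oxygen in the methoxy member and through its nitrogen in the nitro member.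

Reaction energies are ranked with their signs, the more negative being the lower, and not ranked at 1.0 kcal/mol or less apart; gas phase and electronic energy are common to the four reaction energies; one definition serves both members: right-hand side less left-hand side, taken between the separate, relaxed molecules of the two sides; the four numbers rest on the structures optimised at B3LYP-D3(BJ)/def2-SVP.

Taken at B3LYP-D3(BJ)/def2-SVP, the reaction energy is -26.2 kcal/mol in the methoxy member's case and -33.1 kcal/mol in the nitro member's, so that the nitro member lies 6.9 kcal/mol lower.

For the reaction energy at ωB97M-V/def2-TZVP the calculation returns -32.2 kcal/mol for the methoxy member and -38.3 kcal/mol for the nitro member; the nitro member's reaction energy is the lower of the two, by 6.1 kcal/mol.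

Run the nitro member's reaction forwards and the methoxy member's backwards, on paper: the energy of that exchange is the nitro member's reaction energy less the methoxy member's.

Between B3LYP-D3(BJ)/def2-SVP and ωB97M-V/def2-TZVP the shifts in reaction energy are -6.0 kcal/mol for the methoxy member, -5.2 kcal/mol for the nitro member: the difference goes from -6.9 kcal/mol to -6.1 kcal/mol, a change of 0.8 kcal/mol.

The count for this class covers 132 pairs built from 150 reactions: 0.5 kcal/mol is the median size of a difference's change, 5.8 kcal/mol that of a reaction energy's shift; in eight pairs out of ten the change is 1.3 kcal/mol or less; 92 pairs can be ranked at B3LYP-D3(BJ)/def2-SVP, and at ωB97M-V/def2-TZVP the ranking is unchanged in 77, reversed in none and lost, as too close, in 15; this pair is part of that count.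

In the case of one more pair from this class, take the difference at ωB97M-V/def2-TZVP to be its value at B3LYP-D3(BJ)/def2-SVP: within 1.3 kcal/mol of that value eight times out of ten; of the 92 ranked pairs the ranking survives in 77; one reaction energy alone shifts by 5.8 kcal/mol in the median, at least double the 0.5 kcal/mol of a difference; the accuracy of either level is not what these counts test.

In this pair the difference changes by 0.8 kcal/mol, within the rule's 1.3 kcal/mol; and the nitro member keeps the lower reaction energy from B3LYP-D3(BJ)/def2-SVP to ωB97M-V/def2-TZVP.

How often such an estimate holds was counted on some computed cases of the class; for further cases it may hold less often.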